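`COC(=O)[C@:5]12[C@@H](C=O)C[C@H:7]([CH:9]=[CH:2]1)[O:8][C:1]2=O`

Notes to self, read from the drawing. C5 is a quaternary carbon that carries the ester group, and its ring neighbour carries the aldehyde group. C5 is also bonded to C1, a carbonyl carbon. C1 is bonded to O8, and O8 is bonded to C7, so C1 and O8 form a bridge from C5 to C7. C7 has one hydrogen and sits between a ring methylene and C9. C9 and C2 share the double bond of the bicycle, and C2 is joined to C5.

The reaction as drawn: `COC(=O)[C@:5]12[C@@H](C=O)C[C@H:7]([CH:9]=[CH:2]1)[O:8][C:1]2=O>>COC(=O)[C:5]1=[CH:2][CH:9]=[CH:7]C[C@@H]1C=O.O=[C:1]=[O:8]`.

As drawn, from left to right, this step is a retro-Diels-Alder loss of carbon dioxide from the bicyclic adduct of a 2-pyrone and an alkene.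

Two bonds break, C5-C1 and C7-O8. C2-C9 drops to a single bond. C5-C2 rises to a double bond, and so does C9-C7. O8-C1 rises to a double bond as well.

The forecaster reasoned that stretching C7-O8 would build allylic cation character on C7 and carboxylate character on O8. The forecaster judged that C5-C1 would be the stronger and less polarized bond. It concluded that C7-O8 would change before C5-C1 in a single stage through one saddle. The forecaster expected the ester and aldehyde groups to give only modest extra stabilization to the developing charges. It expected the gain of conjugation to lower the cost somewhat. The forecaster inferred its barrier estimate from these two effects. The forecaster expected the transition state to sit roughly midway between reactant and product because the reaction should be only mildly exothermic.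

Conventions for these notes: energies are given in electronic energy at B3LYP-D3(BJ)/def2-SVP in the gas phase and a barrier is counted from the minimum at the reactant end of the path, unless something else is named. Also, the bond orders are of Wiberg's kind, in the IAO basis.

Watch C5-C1 and C7-O8 here: at 4% of the stretch of the path in which the bonds change, the electronic energy at B3LYP-D3(BJ)/def2-SVP in the gas phase is 7.2 kcal/mol above the minimum at the reactant end of the path, with C5-C1 at 1.56 Å (bond order 0.88), C7-O8 at 1.64 Å (0.79).

Where does the transition state lie? The transition state comes at 51% of the stretch of the path in which the bonds change. For its position, the blind forecast that the transition state would be central holds: the two breaking bonds have made 54% of their change in bond order at the transition state, on average: by that measure (under 40% early, over 60% late) it is central; where it lies on the way, in per cent of the stretch, is another measure.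

How high is the saddle? The calculation gives a 35.2 kcal/mol barrier at ωB97M-V/def2-TZVP//B3LYP-D3(BJ)/def2-SVP in the gas phase, in electronic energy, above the minimum at the reactant end of the path and a 28.2 kcal/mol barrier at B3LYP-D3(BJ)/def2-SVP in the gas phase, in electronic energy, above the minimum at the reactant end of the path. The blind forecast of 31.0 kcal/mol for the barrier in electronic energy above the minimum at the reactant end of the path at B3LYP-D3(BJ)/def2-SVP in the gas phase was 2.8 kcal/mol too high.

How many stages does the path have? The blind forecast that the path would run in one stage holds: the path has a single stage.

And do C7-O8 and C5-C1 change together or one after the other? C7-O8 is half changed at 39% of the stretch of the path in which the bonds change, and C5-C1 is half changed at 57% of that stretch. The blind forecast that C7-O8 would change before C5-C1 along the path holds: along the path C7-O8 changes before C5-C1.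

Now C5-C1 and C7-O8 once more: at 98% of the stretch of the path in which the bonds change, the electronic energy at B3LYP-D3(BJ)/def2-SVP in the gas phase is 6.5 kcal/mol above the minimum at the reactant end of the path, with C5-C1 at 2.38 Å (bond order 0.08), C7-O8 at 2.43 Å (0.03).

From the point at 98% of that stretch the energy has 23.8 kcal/mol yet to fall to the minimum at the product end of the path. The step has a reaction energy of -17.3 kcal/mol at B3LYP-D3(BJ)/def2-SVP in the gas phase, in electronic energy, between the minima at the two ends of the path.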